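A: The forecaster had the structures, the bonds that change and the question. It had no number of the calculation. This is the reaction it saw: `C(C1=C[C@](/C=C/c2ccccc2)(CC)[C@@]([C@@:2]([O-:10])(OC)[NH2+:4]CCC)([C@@H]2[C@H](C(=O)[C@H](CC)[C@@H]12)C)CC)C.c1cc[c:11](=[O:8])[nH:5]c1>>C([C@@H]1[C@H]2C(=C[C@](CC)([C@@]([C@@:2]([NH:4]CCC)([OH:10])OC)([C@@H]2[C@H](C1=O)C)CC)/C=C/c1ccccc1)CC)C.[n:5]1cccc[c:11]1[OH:8]`

B: Read me the two sides.

A: In the substrate, C2 carries O10 with a negative charge, N4 with a positive charge, a methoxy group and a ring carbon, and N4 bears H4. In the pyridone, N5 bears H5 and O8 is double-bonded to C11. On the right, O10 bears the former H5 and O8 bears the former H4. O10-H5 and H4-O8 form, while N4-H4 and N5-H5 break. The step is a proton relay by way of 2-pyridone that turns a zwitterionic tetrahedral adduct into the neutral one.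

B: What did the forecaster make of the energy?

A: The forecaster reasoned that only the pyridone would stabilise the charge-separated adduct in the gas phase. It reasoned that the adduct would lie very high in energy. The step should therefore be strongly downhill. The forecaster argued that the minimum before the saddle point should be shallow. It thought that proton motion would lose zero-point energy at the saddle point. That loss should flatten the free energy profile further. From all this it guessed a figure for the barrier.

B: And the geometry at the transition state?

A: The forecaster expected the transfer of H4 to define the saddle point. It reasoned that a negatively charged O8 would pull strongly on this acidic proton. It reasoned that so exothermic a step should give a transition state early with respect to H4. The forecaster expected N4-H4 to be stretched only moderately beyond its normal length. It expected H4-O8 to remain a short, strong contact.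

B: Now the calculation.

A: Both geometries and energies were computed with a neural network potential named OrbMol v2. The zero is the starting minimum, in gas-phase free energy (1 atm, 298 K, low modes after Grimme); at the start of the path the molecules form one complex.

B: How high is the saddle point?

A: The calculation returns a barrier of 1.8 kcal/mol. The blind forecast of 2.0 kcal/mol for the barrier ended up 0.2 kcal/mol too high. The start is one located arrangement of the partners, in one conformer, which need not be the lowest.

B: And the overall energy of the step?

A: The step carries a -2.0 kcal/mol reaction energy between the path's two minima, where the products stay together as one complex. At this level, and from this starting complex, the step is less downhill than the forecaster expected.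

B: Which atoms come next?

A: Take H5. Bond orders are Wiberg values, from GFN2-xTB. The optimised structures show N5-H5 of length 1.05 Å at the path's start and an N5-H5 distance of 1.36 Å at the saddle. For O10-H5 they show O10-H5 measuring 1.14 Å at the transition state and an O10-H5 distance of 0.99 Å at the product end. The saddle point also has a bond order of 0.35 for N5-H5 in the transition structure and a bond order of 0.52 for O10-H5.

B: What about the heavy atoms around the protons?

A: At C2 the saddle point has a bond order of 1.12 for C2-O10 and a bond order of 0.82 for C2-N4. The pyridone side shows a bond order of 1.40 for O8-C11.

B: Now H4.

A: For N4-H4 the structures show N4-H4 of length 1.04 Å at the reactant end of the path and an N4-H4 distance of 1.09 Å at the transition state. The forecast of 1.15 Å for N4-H4 lay 0.06 Å too long. The saddle point gives this bond a bond order of 0.71 for N4-H4. N5-H5 in the transition state, 1.36 Å, is longer than N4-H4, 1.09 Å.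

B: And the other side of H4?

A: The product has H4-O8 at 1.00 Å at the end of the path. The saddle point has a bond order of 0.17 for H4-O8 at the saddle, and the same structure shows H4-O8 of length 1.52 Å at the transition state. The guess of 1.40 Å for H4-O8 turned out 0.12 Å too short. The expectation that the transfer of H4 would define the saddle point did not hold: H5 is in mid-transfer there, while H4 is still mostly on N4. The potential was fitted to ωB97M-V/def2-TZVPD. The energy of the saddle point was lowered by three tenths of a kcal/mol, a shift fitted to DFT on steps of this kind.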